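Question: in the step `Br[c:4]1[cH:3][cH:9]o[cH:8]1.C[C:7](C#N)=[CH2:1]>>C[C@:7]1(C#N)[C@H:9]2O[C@H:8]([C:4](Br)=[CH:3]2)[CH2:1]1`, which bonds are made and lost between the labelled atoms, and what sits at the atoms that react?

The step drawn here, read from left to right, is a Diels-Alder reaction.

Two new bonds have to be made, C9-C7 and C8-C1. C7-C1, C9-C3 and C4-C8 each drop to a single bond, and C3-C4, a single bond in the drawn five-membered ring, rises to a double bond.

On one side of the arrow stands `Br[c:4]1[cH:3][cH:9]o[cH:8]1`, a furan: a five-membered ring of four carbons and one oxygen, with the oxygen bonded to C9 and C8 and a bromine on C4. Its partner is `[CH2:1]=[C:7](C)C#N`, an alkene whose C7 end carries a methyl group and a cyano group and whose C1 end is a methylene.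

The other side holds one molecule, `C[C@@:7]1(C#N)[CH2:1][C@@H:8]2O[C@H:9]1[CH:3]=[C:4]2Br`, a bridged bicycle. Its six-membered carbon ring runs through C9, C7, C1, C8, C4 and C3, and the oxygen spans that ring as a bridge from C9 to C8. In this product C7 is a quaternary ring carbon and C1 a ring methylene. C9 and C8 each keep one hydrogen, and the bromine on C4 now stands on an alkene carbon.

In this class two molecules become one; the two reaction energies told here are taken between the separate, relaxed molecules of the two sides, as the product side's energy less the reactant side's; a single level serves throughout, B3LYP-D3(BJ)/def2-SVP in the gas phase, for geometries and harmonic frequencies too.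

This step's reaction energy: -9.8 kcal/mol in electronic energy, -6.0 kcal/mol with zero-point energy; the correction is +3.8 kcal/mol.

Zero-point energy is what vibrations hold even at absolute zero; where two molecules join, part of their translation and rotation turns into new vibrations, which add to the product side's zero-point energy.

Across all classes, over 22,029 computed steps in which two molecules become one (none larger than 28 non-hydrogen atoms), +4.5 kcal/mol is the median correction, and from +3.4 kcal/mol to +5.6 kcal/mol lie four in five; where no class is known, add 4.5 kcal/mol to the electronic reaction energy and keep a margin of 1.1 kcal/mol. That margin comes from the classes counted, most of them cycloadditions, and holds less often outside them.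

Among 4,083 counted steps of this class the median correction is +5.1 kcal/mol; +3.6 kcal/mol to +5.6 kcal/mol holds four in five; the step told here stands inside that range.

With the class known, add 5.1 kcal/mol to a further step's electronic reaction energy to get the one with zero-point energy, with a margin of 1.5 kcal/mol (how far that range reaches from its median); what the margin covers is the correction's spread, not the error of a reaction energy.

Here the rule by the count of molecules yields -5.3 kcal/mol and the calculation -6.0 kcal/mol: a gap of 0.7 kcal/mol, inside that rule's margin of 1.1 kcal/mol.

The class's rule on this step: -9.8 kcal/mol plus 5.1 kcal/mol gives -4.7 kcal/mol, 1.3 kcal/mol from the computed -6.0 kcal/mol, inside the class's margin of 1.5 kcal/mol; of the two the rule by the count of molecules lands nearer.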